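`C[C:5]([O:1][C@@H:9](c1cccnc1)[CH:8]=[CH2:2])=[CH2:7]`

Start with the ring of atoms in which the bonds change, and trace it with your finger: O1, C5, C7, C2, C8, C9, and back to O1. In the reactant `C[C:5]([O:1][C@@H:9](c1cccnc1)[CH:8]=[CH2:2])=[CH2:7]` this chain is open between its two methylene ends, C7 and C2. What links the pieces? O1 carries the isopropenyl carbon C5 on one side and C9 on the other, and C9 also bears the pyridyl ring and the vinyl group made of C8 and C2.

Now read off the product `C[C:5](=[O:1])[CH2:7][CH2:2]/[CH:8]=[CH:9]/c1cccnc1`. C7-C2 forms. O1-C9 breaks. C5-O1 rises to a double bond, and you have a methyl ketone. C9-C8 rises to a double bond next to the pyridyl ring. C7-C5 drops to a single bond. C8-C2 drops to a single bond. At the saddle point the reacting atoms form a ring of six atoms, in a chair shape.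

The saddle point and the minima on both sides of it were optimised at B3LYP-D3(BJ)/def2-SVP in the gas phase. Every other level you will meet today is a single point on those structures. Here are the questions to hold in your mind. How high is the barrier at the level of the geometries? What do the other levels make of the very same saddle point? And how much energy does the step release at each of them?

Before any energy, you need the convention: what follows is electronic energy at B3LYP-D3(BJ)/def2-SVP in the gas phase wherever nothing else is named, with each barrier counted from the reactant at its lowest located minimum.

You get all four barriers side by side: with the saddle point and the minima on both sides kept as optimised at B3LYP-D3(BJ)/def2-SVP, the barrier in electronic energy above the reactant at its lowest located minimum in the gas phase comes to 23.8 kcal/mol at B3LYP-D3(BJ)/def2-SVP, 22.0 kcal/mol at B3LYP-D3(BJ)/6-31G(d), 30.3 kcal/mol at M06-2X/def2-TZVP and 29.6 kcal/mol at ωB97M-V/def2-TZVP.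

Next, the two sides of the step. At the level of the geometries you have a reaction energy in electronic energy between the separate, relaxed molecules of the two sides at B3LYP-D3(BJ)/def2-SVP in the gas phase that comes to -23.4 kcal/mol. With the other basis set there is a reaction energy in electronic energy between the separate, relaxed molecules of the two sides at B3LYP-D3(BJ)/6-31G(d)//B3LYP-D3(BJ)/def2-SVP in the gas phase that comes to -24.3 kcal/mol. Then comes a reaction energy in electronic energy between the separate, relaxed molecules of the two sides at M06-2X/def2-TZVP//B3LYP-D3(BJ)/def2-SVP in the gas phase that comes to -20.6 kcal/mol. The fourth entry is a reaction energy in electronic energy between the separate, relaxed molecules of the two sides at ωB97M-V/def2-TZVP//B3LYP-D3(BJ)/def2-SVP in the gas phase that comes to -21.9 kcal/mol.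

What is the distance of each barrier from the one at the geometry's own level? Take the levels in the same order as before. In electronic energy in the gas phase, the change from B3LYP-D3(BJ)/def2-SVP to B3LYP-D3(BJ)/6-31G(d)//B3LYP-D3(BJ)/def2-SVP lowers the barrier, counted from the reactant at its lowest located minimum, by 1.8 kcal/mol. In electronic energy in the gas phase, the change from B3LYP-D3(BJ)/def2-SVP to M06-2X/def2-TZVP//B3LYP-D3(BJ)/def2-SVP raises the barrier, counted from the reactant at its lowest located minimum, by 6.5 kcal/mol. In electronic energy in the gas phase, the change from B3LYP-D3(BJ)/def2-SVP to ωB97M-V/def2-TZVP//B3LYP-D3(BJ)/def2-SVP raises the barrier, counted from the reactant at its lowest located minimum, by 5.8 kcal/mol.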